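`CC(C)/[CH:8]=[S+:7]/[O-:3].C[C:9](C)=[CH:5]C(F)F`

An isopropyl group and one hydrogen sit on C8 of the sulfine, two methyl groups sit on C9 of the alkene, and a difluoromethyl group and one hydrogen sit on C5, the other alkene carbon. The reaction as drawn is `CC(C)/[CH:8]=[S+:7]/[O-:3].C[C:9](C)=[CH:5]C(F)F>>CC(C)[C@H:8]1[S:7][O:3][C:9](C)(C)[C@H:5]1C(F)F`. As drawn, from left to right, this step is a 1,3-dipolar cycloaddition of a sulfine (a thiocarbonyl oxide) to an alkene. This sulfine has two forms, and this step starts from the one with the larger group on carbon across from the oxygen; its barrier and reaction energy count from that form alone. In the sulfine `CC(C)/[CH:8]=[S+:7]/[O-:3]` the dipole runs from C8 through S7 to O3: C8 is double-bonded to S7, S7 carries the formal plus charge, and O3, single-bonded to S7, carries the formal minus charge. In the alkene `C[C:9](C)=[CH:5]C(F)F` the double bond joins C9, which bears no hydrogen, to C5, which bears one. Two bonds form: C8-C5 and O3-C9. In the same step C8-S7 drops to a single bond, and C5-C9 drops to a single bond. At the transition state the reacting atoms form a ring of five atoms, and the shape is endo, with the difluoromethyl group as the reference group. The product `CC(C)[C@H:8]1[S:7][O:3][C:9](C)(C)[C@H:5]1C(F)F` is a five-membered ring with sulfur and oxygen adjacent and no formal charges; C8 now bears S7 and C5, and C9 now bears O3 and C5. Measured from the separated molecules, the two barriers share one level, B3LYP-D3(BJ)/def2-SVP, which also gave geometries and harmonic frequencies; each gas counts as ideal, 1 atm, 298.15 K; in this class two molecules meet at the saddle point. Three terms lead from the electronic barrier to the free energy of activation: zero-point energy, thermal enthalpy, and minus the temperature times the entropy, each as a change. This step's barrier is 3.6 kcal/mol in electronic energy and 19.7 kcal/mol in free energy: a correction of +16.1 kcal/mol. By itself the entropy term is +15.4 kcal/mol: two molecules that moved freely are one unit at the saddle point, and that motion is now vibration. Over 491 counted steps of the class: a median correction of +14.9 kcal/mol, +14.0 kcal/mol to +15.8 kcal/mol for four in five; this step's correction lies over that range. With 14.9 kcal/mol added, the electronic barrier met the barrier in free energy within 0.9 kcal/mol in at least four of five counted steps; the same serves for a further step of the class. Applied here the rule yields 18.5 kcal/mol, the calculation 19.7 kcal/mol; that leaves 1.2 kcal/mol, which is outside the margin.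

How often such an estimate holds was counted on some computed cases of the class; for further cases it may hold less often.

The def2-SVP basis is too small for the bonds of oxidised sulfur. B3LYP-D3(BJ)/def2-SVP puts this step's electronic barrier too low: on the same geometries ωB97M-V/def2-TZVP gives 16.1 kcal/mol.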